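Let me look at what is drawn. The opening partner is `[CH:3]#[N+:2][CH2-:9]`. C3 at one end carries a single hydrogen and is tied to N2 by a triple bond. N2 bears the positive formal charge. C9 at the other end carries two hydrogens and the negative formal charge. The second partner is `N#CC[C:8]1=[CH:1]CCCC1`. Its ring has six atoms. C8 sits at the double bond and carries the cyanomethyl arm along with a ring methylene. C1 sits at the other end of that double bond and keeps its hydrogen, with a ring methylene next to it.

I have two ends on one molecule and two ends on the other, so there are two ways to pair them. Path 1 pairs C3 with C8 and C9 with C1: `[CH:3]#[N+:2][CH2-:9].N#CC[C:8]1=[CH:1]CCCC1>>N#CC[C@@:8]12CCCC[C@@H:1]1[CH2:9][N:2]=[CH:3]2`. There C3-C8 and C9-C1 form. Path 2 swaps the pairing: `[CH:3]#[N+:2][CH2-:9].N#CC[C:8]1=[CH:1]CCCC1>>N#CC[C@@:8]12CCCC[C@@H:1]1[CH:3]=[N:2][CH2:9]2`. Here C3-C1 and C9-C8 form. Both new bonds are carbon-carbon bonds on either path. On either path C8-C1 drops to a single bond, and N2-C3 drops from a triple bond to a double bond. Each product keeps the cyanomethyl arm on C8, and C1 keeps its hydrogen.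

What should I make of the pairing before any number? The forecaster reasoned that the highest occupied orbital of the dipole would sit mainly on C9, which is probably mistaken, as in this nitrile ylide the larger coefficient is usually placed on C3. It reasoned that the lowest unoccupied orbital of the alkene would have its larger coefficient on C1. That match would join C9 to C1 and C3 to C8, the pairing of path 1. The forecaster argued that the slim end C3 should be the one to approach the substituted carbon C8. Path 2 would bring C9 onto C8 and, on the forecaster's reasoning, should suffer on both counts. The forecaster expected that path 1 would have the lower barrier. The forecaster judged that the gap between the two would be clear but moderate.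

Now the energies. What follows is electronic energy at ωB97M-V/def2-TZVP on geometries from B3LYP-D3(BJ)/def2-SVP in the gas phase, with each barrier counted from the separated molecules, wherever nothing else is named. On the two barriers, the blind forecast that path 1 would have the lower barrier holds: the barrier in electronic energy above the separated molecules at ωB97M-V/def2-TZVP//B3LYP-D3(BJ)/def2-SVP in the gas phase on path 2, 12.0 kcal/mol, is higher than that on path 1, 9.5 kcal/mol. The blind forecast of 3.0 kcal/mol for the gap by which path 1 would lie below the other, both barriers taken in electronic energy above the separated molecules at ωB97M-V/def2-TZVP//B3LYP-D3(BJ)/def2-SVP in the gas phase, came out 0.5 kcal/mol too large, which counts as a hit.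

Next I walk each path to its saddle point. One convention comes in here: by bond order is meant the Wiberg bond order in the IAO basis, at B3LYP-D3(BJ)/def2-SVP. I take path 1 now. C3-C8 at the transition state of path 1, 2.35 Å, is shorter than C9-C1, 2.42 Å. Measured by progress, at the transition state of path 1, C9-C1 and C3-C8 are about equally far along. Now path 2. C3-C1 at the transition state of path 2, 2.39 Å, and C9-C8, 2.42 Å, are about the same. Measured the same way, at the transition state of path 2, C3-C1 and C9-C8 are about equally far along.

I set the two side by side. The transition state is early in both paths. I commit to one further comparison: the two paths are about the same in the mean share of their change in bond order that the two forming bonds have made and the synchronicity, all at the transition state.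

The products come next. For these two ring systems, the reaction energy in electronic energy between the separate, relaxed molecules of the two sides at ωB97M-V/def2-TZVP//B3LYP-D3(BJ)/def2-SVP in the gas phase on path 1, -72.5 kcal/mol, is higher than that on path 2, -74.3 kcal/mol.

Back to the barriers for the verdict. Path 1 is favoured over path 2, of the paths computed. In numbers, the barrier in electronic energy above the separated molecules at ωB97M-V/def2-TZVP//B3LYP-D3(BJ)/def2-SVP in the gas phase of path 1 lies 2.5 kcal/mol below that of path 2. One check remains. The barrier in electronic energy above the separated molecules at B3LYP-D3(BJ)/def2-SVP in the gas phase on path 2, 8.8 kcal/mol, is higher than that on path 1, 6.5 kcal/mol.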